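Student: My notes give several barriers for this one step. Which number is the barrier?

Tutor: Let us take it slowly, and begin with the groups on the reacting atoms in the structures as drawn: `COC(OC)/[N:5]=[C:4](\C)[N-:7][N+:3]#[C:6]C>>COC(OC)[n:5]1[c:6](C)[n:3][n:7][c:4]1C`. N5 carries a carbon bearing two methoxy groups, and N5 is doubly bonded to C4. C4 bears a methyl group and is joined to N7, which has the formal negative charge. Its neighbour N3 has the formal positive charge and is triply bonded to C6, which bears another methyl group. C6-N5 is the new bond. The product as drawn holds a ring of five atoms.

As drawn, from left to right, this step is a ring closure of an N-imidoyl nitrile imine to a 4H-1,2,4-triazole.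

Three things are open. How high is the saddle point on the way to that ring? Does the height change with the kind of energy we quote? And from which starting point do we count it?

The level is ωB97M-V/def2-TZVP//B3LYP-D3(BJ)/def2-SVP in the gas phase and the energies are given in electronic energy, unless something else is named; a barrier is counted from the reactant at its lowest located minimum. The step has a barrier in electronic energy above the reactant at its lowest located minimum at ωB97M-V/def2-TZVP//B3LYP-D3(BJ)/def2-SVP in the gas phase that comes to 2.2 kcal/mol.

Now walk along the kinds of energy, beginning from that bare electronic figure. Zero-point energy comes next, and the step shows a barrier in electronic energy with zero-point energy above the reactant at its lowest located minimum at ωB97M-V/def2-TZVP//B3LYP-D3(BJ)/def2-SVP in the gas phase that comes to 1.7 kcal/mol. Going from electronic energy to electronic energy with zero-point energy at B3LYP-D3(BJ)/def2-SVP in the gas phase moves the barrier, counted from the reactant at its lowest located minimum, by 0.4 kcal/mol, which counts as about the same.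

Enthalpy is the next kind, with a barrier in enthalpy above the reactant at its lowest located minimum at ωB97M-V/def2-TZVP//B3LYP-D3(BJ)/def2-SVP in the gas phase that comes to 1.2 kcal/mol. Going from electronic energy to enthalpy at B3LYP-D3(BJ)/def2-SVP in the gas phase moves the barrier, counted from the reactant at its lowest located minimum, by 0.9 kcal/mol, which counts as about the same.

Then comes free energy, where the step has a barrier in free energy (harmonic, 1 atm) above the reactant at its lowest located minimum at ωB97M-V/def2-TZVP//B3LYP-D3(BJ)/def2-SVP in the gas phase that comes to 2.8 kcal/mol. Going from electronic energy to free energy (harmonic, 1 atm) at B3LYP-D3(BJ)/def2-SVP in the gas phase moves the barrier, counted from the reactant at its lowest located minimum, by 0.7 kcal/mol, which counts as about the same.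

What about the low modes? The treatment after Grimme gives each vibration an entropy between that of a harmonic oscillator and that of a free rotor, closer to the rotor the softer the vibration, while zero-point energy and enthalpy stay harmonic. Treated in this way, the step has a barrier in free energy (low modes after Grimme, 1 atm) above the reactant at its lowest located minimum at ωB97M-V/def2-TZVP//B3LYP-D3(BJ)/def2-SVP in the gas phase that comes to 2.3 kcal/mol. Going from electronic energy to free energy (low modes after Grimme, 1 atm) at B3LYP-D3(BJ)/def2-SVP in the gas phase moves the barrier, counted from the reactant at its lowest located minimum, by 0.1 kcal/mol, which counts as about the same.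

The standard state is the last setting to look at. The harmonic treatment shows a barrier in free energy (harmonic, 1 M) above the reactant at its lowest located minimum at ωB97M-V/def2-TZVP//B3LYP-D3(BJ)/def2-SVP in the gas phase that comes to 2.8 kcal/mol. The treatment after Grimme shows a barrier in free energy (low modes after Grimme, 1 M) above the reactant at its lowest located minimum at ωB97M-V/def2-TZVP//B3LYP-D3(BJ)/def2-SVP in the gas phase that comes to 2.3 kcal/mol.

That leaves the starting point of the count. Up to here the zero has been the reactant at its lowest located minimum. The minimum at the reactant end of the path is a starting point of its own. The step has a barrier in electronic energy above the minimum at the reactant end of the path at ωB97M-V/def2-TZVP//B3LYP-D3(BJ)/def2-SVP in the gas phase that comes to 2.2 kcal/mol.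

Where does the step lead? The calculation gives a reaction energy in electronic energy between the minima at the two ends of the path at ωB97M-V/def2-TZVP//B3LYP-D3(BJ)/def2-SVP in the gas phase that comes to -59.7 kcal/mol. It also gives a reaction energy in electronic energy between the minima at the two ends of the path at B3LYP-D3(BJ)/def2-SVP in the gas phase that comes to -54.1 kcal/mol.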